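A discussion of this case has to begin with what the forecaster could see. The forecaster could see the structures, the bonds that change, the level of theory and the medium, and it could see no number of the calculation. The reaction as drawn is `COC(=O)CS(=O)(=O)[N:9]=[S@@:4](C)[CH2:8][CH3:2]>>[CH2:2]=[CH2:8].COC(=O)CS(=O)(=O)[NH:9][S:4]C`. The step drawn here, read from left to right, is a syn elimination of a sulfilimine over five centres, the nitrogen taking the beta hydrogen, giving an alkene and a sulfenamide.

Anyone can read the essentials off these structures. S4 carries a methyl group and an ethyl group, and it is doubly bonded to N9. C8 is the methylene end of the ethyl group that is bound to S4, and C2 is the terminal carbon that holds H2. N9 is bound to the sulfonyl group, whose other substituent is a methylene link to the methyl ester. As drawn, H2-N9 forms, H2-C2 breaks and C8-S4 breaks, while C2-C8 rises to a double bond in the alkene. S4 keeps its methyl group and stays bound to N9, which ends up carrying the former H2 in the sulfenamide. The sulfonyl group and the methyl ester stand in the same places on both sides of the arrow.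

The forecaster reasoned from these structures toward a barrier. The forecaster reasoned that the sulfonyl group on N9 would make the nitrogen-sulfur bond weaker and more polarised. That should lower the cost of turning this bond into a simple single bond as the hydrogen lands. The forecaster argued that the same group would also make N9 a poorer base, which should count against the step. The forecaster reasoned that the ethyl group would offer only primary beta hydrogens. It also thought that C8 would gain no stabilisation of developing positive character. The forecaster concluded that C8-S4 would have to stretch past its normal single-bond length. H2-C2 was expected to be stretched but unbroken at the saddle point. The forecaster guessed one value for the barrier and one length for each of these two bonds. The forecaster judged that both motions would be partly developed, and that the transition state would be central.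

The calculation can now be taken one question at a time, beginning with the energy. Unless the sentence names something else, read every energy as electronic energy at ωB97X-D/def2-TZVP on geometries from B3LYP-D3(BJ)/def2-SVP in the gas phase and every barrier as measured from the reactant at its lowest located minimum. For the step as drawn, the calculation gives a barrier of 35.8 kcal/mol at ωB97X-D/def2-TZVP//B3LYP-D3(BJ)/def2-SVP in the gas phase, in electronic energy, above the reactant at its lowest located minimum. The blind forecast of 27.0 kcal/mol for the barrier in electronic energy above the reactant at its lowest located minimum at ωB97X-D/def2-TZVP//B3LYP-D3(BJ)/def2-SVP in the gas phase was 8.8 kcal/mol too low. The energy balance of the whole step comes out as a reaction energy of 7.9 kcal/mol at ωB97X-D/def2-TZVP//B3LYP-D3(BJ)/def2-SVP in the gas phase, in electronic energy, between the separate, relaxed molecules of the two sides. The path runs in one stage.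

Next comes the geometry, bond by bond. For the bond that gives up the hydrogen, the optimised structures have an H2-C2 distance of 1.10 Å at the reactant end of the path and an H2-C2 distance of 1.32 Å at the transition state. The forecast of 1.35 Å for H2-C2 was 0.03 Å too long, which counts as a hit. At the sulfur end of the ethyl group, the path starts from a C8-S4 distance of 1.83 Å at the reactant end of the path and reaches a C8-S4 distance of 2.43 Å at the transition state. The forecast of 2.35 Å for C8-S4 was 0.08 Å too short, which counts as a hit. The new contact to nitrogen has an H2-N9 distance of 1.38 Å, and the path ends with an H2-N9 distance of 1.02 Å at the product end of the path.

The electronic side of the step can be read atom by atom. Bond orders are Wiberg bond orders in the IAO basis and charges are IAO charges, at B3LYP-D3(BJ)/def2-SVP. Sulfur carries a charge of 0.90 e on S4 at the reactant end of the path and a charge of 0.52 e on S4 at the transition state. Its neighbour has a charge of -1.00 e on N9 at the reactant end of the path and a charge of -0.82 e on N9 at the transition state. The hydrogen in transit has a charge of 0.13 e on H2 at the reactant end of the path and a charge of 0.20 e on H2 at the transition state.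

The bonds themselves come last. The two bonds to the hydrogen in transit have an H2-C2 bond order of 0.49 and an H2-N9 bond order of 0.40. The bond to sulfur has a C8-S4 bond order of 0.41, and the carbon-carbon link has a C2-C8 bond order of 1.40. H2-C2 and H2-N9 are about equally far along at the transition state, and along the path H2-C2 and H2-N9 change together. H2-N9 has covered 46% of the way to its product bond order at the transition state, and H2-C2 has covered 50% of the way to its product bond order. C8-S4 has covered 56% of the way to its product bond order. On average the three forming and breaking bonds stand at 50% of their change in bond order, with a synchronicity of 0.95 at the transition state. The blind forecast that the transition state would be central holds: the saddle point is central.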